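Which bonds have to be made and which have to be broken in `CO[C:7]([C+:8](C(C)(C)C)[CH:2]=[CH2:9])=[CH2:5]>>CO[C:7]1=[C:8](C(C)(C)C)[CH+:2][CH2:9][CH2:5]1`?

The step drawn here, read from left to right, is a 4 pi electrocyclic ring closure of a pentadienyl cation.

One bond has to be made: C9-C5, between the two methylene ends of the open cation. Two double bonds give up their second bond to pay for it: C9-C2 drops to a single bond, and C7-C5 drops to a single bond. No single bond of the reactant breaks outright. Nothing leaves and nothing arrives, and both sides of the arrow hold the same atoms in one molecule.

How are these atoms arranged in the reactant? They form an open chain of five carbons, running C9, C2, C8, C7, C5. The formal positive charge is drawn on C8, the middle atom of that chain. A double bond stands on either side of it, one at the C2 end and one at the C7 end.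

What sits at the reacting atoms? C8 bears a tert-butyl group. C7 bears a methoxy group, attached through its oxygen. C2 bears one hydrogen, while C9 and C5 bear two hydrogens each and carry no other substituent.

What is new in the product? A five-membered carbocycle, closed by C9-C5, with C9 and C5 as its two ring methylene carbons. The formal positive charge now stands on C2, and the one double bond drawn in the ring joins C7, with its methoxy group, to C8, with its tert-butyl group.

The geometries come from B3LYP-D3(BJ)/def2-SVP; the barriers, electronic energies in the gas phase, count from the reactant at its lowest located minimum.

Between M06-2X/def2-TZVP and ωB97M-V/def2-TZVP this step's barrier moves by -1.0 kcal/mol: from 3.9 kcal/mol to 2.9 kcal/mol.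

Eight of ten of the 87 steps of its class computed alike show a move between -1.7 kcal/mol and -0.7 kcal/mol, with a median of -1.2 kcal/mol: this step lies inside that span.

The barrier at M06-2X/def2-TZVP with the class's median added came within 0.5 kcal/mol of the barrier at ωB97M-V/def2-TZVP in eight of ten or more of these steps: allow for as much on a next step of the class.

On this step itself 3.9 kcal/mol with the median added gives 2.7 kcal/mol, 0.2 kcal/mol from the 2.9 kcal/mol at ωB97M-V/def2-TZVP: within that allowance; without the median added the miss is 1.0 kcal/mol; this step is itself among the 87 steps counted.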